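`[CH2:4]=[N+:8]=[N-:1].C[C:3]([N+](=O)[O-])=[CH2:6]>>C[C:3]1([N+](=O)[O-])[CH2:4][N:8]=[N:1][CH2:6]1`

`[CH2:4]=[N+:8]=[N-:1].CO[C:3](C)=[CH2:6]>>CO[C:3]1(C)[CH2:4][N:8]=[N:1][CH2:6]1`

The pair shown is made of two reactions of a single class: from left to right as drawn, a 1,3-dipolar cycloaddition of a diazo compound to an alkene each time.

One change between the two: the group on C3 is a nitro group in the nitro member and a methoxy group in the methoxy member. Left-hand side, both members: two separate molecules, the diazo compound with its chain C4, N8, N1, and an alkene with its double bond between C3 and C6. Right-hand side, both members: one molecule, a five-membered ring running C3, C4, N8, N1, C6. New on the right: C4-C3 and N1-C6, two bonds the left-hand side lacks. Gone: the double bond C3-C6, which drops to a single bond, and the double bond C4-N8, which drops to a single bond as well; the formal charges on N8 and N1 are gone too. Note for later: the changed group sits directly on C3, an atom whose bonds change. On the left it is on a carbon of the alkene, on the right on a ring carbon bonded to C4 and C6.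

Both reaction energies are defined alike: the difference between the separate, relaxed molecules of the two sides, with the left-hand side subtracted; lower means more negative or less positive, and a lower member is named only where the two differ by more than 1.0 kcal/mol; reactants and products keep the structures optimised at B3LYP-D3(BJ)/def2-SVP, where their harmonic frequencies are computed as well; the reaction energies compared come from the single level B3LYP-D3(BJ)/def2-SVP, for the gas phase; in the zero-point-corrected energy each molecule's electronic energy is raised by the zero-point energy of its harmonic vibrations.

In electronic energy, -33.1 kcal/mol is computed as the reaction energy of the nitro member, -26.2 kcal/mol as that of the methoxy member: the nitro member is lower in reaction energy by 6.9 kcal/mol.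

The reaction energies in the zero-point-corrected energy are -27.5 kcal/mol (the nitro member) and -21.0 kcal/mol (the methoxy member): a difference of 6.5 kcal/mol, and the nitro member lies lower.

The difference, the methoxy member's reaction energy less the nitro member's, is itself a reaction energy: that of a formal exchange, the methoxy member's reaction run forwards and the nitro member's run backwards.

The nitro member's reaction energy shifts by +5.6 kcal/mol between electronic energy and the zero-point-corrected energy; the methoxy member's shifts by +5.2 kcal/mol; with its sign, the difference is +6.9 kcal/mol before and +6.5 kcal/mol after the change, 0.4 kcal/mol apart.

The count for this class covers 132 pairs built from 150 reactions: 0.2 kcal/mol is the median size of a difference's change, 5.4 kcal/mol that of a reaction energy's shift; in eight pairs out of ten the change is 0.4 kcal/mol or less; a lower member can be named in electronic energy in 92 pairs: in the zero-point-corrected energy the same member is lower in 87, the other in none, and the call is too close in 5; this pair was itself counted.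

Given a further pair from this class, take the difference in the zero-point-corrected energy to be its value in electronic energy: within 0.4 kcal/mol of that value eight times out of ten; the ranking is kept in 87 of 92 ranked pairs; for a single reaction energy the median shift is 5.4 kcal/mol, two times the difference's 0.2 kcal/mol or more; what is measured is the change of the kind of energy, not the error of the harmonic treatment.

In this pair the difference changes by 0.4 kcal/mol, within the rule's 0.4 kcal/mol; the ranking is the same both times: the nitro member lies lower in electronic energy and in the zero-point-corrected energy.

How often such an estimate holds was counted on some computed cases of the class; for further cases it may hold less often.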